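`Fc1cc(F)cc([C:3]([CH:7]=[C:10]=[O:4])=[O:1])c1.C[C:5](C(F)(F)F)=[O:2]`

What changes, bond by bond, when this ketene meets this ketone?

Start with the groups at the reacting atoms, which the drawing gives at once: a difluorophenyl group on C3, one hydrogen on C7, and a methyl and a trifluoromethyl group on C5, in `Fc1cc(F)cc([C:3]([CH:7]=[C:10]=[O:4])=[O:1])c1.C[C:5](C(F)(F)F)=[O:2]>>C[C@@:5]1(C(F)(F)F)[O:1][C:3](c2cc(F)cc(F)c2)=[CH:7][C:10](=[O:4])[O:2]1`.

The step drawn here, read from left to right, is a [4+2] cycloaddition of an alpha-oxoketene with a carbonyl compound to a 1,3-dioxin-4-one.

Two molecules stand on the left. One of them, `[O:4]=[C:10]=[CH:7][C:3](=[O:1])c1cc(F)cc(F)c1`, is the alpha-oxoketene: C7 joins the ketone carbon C3, with its double bond to O1, to the ketene carbon C10. The atoms O1, C3, C7 and C10 make up a chain of four, and O1 and C10 are its two ends. The other molecule, `C[C:5](=[O:2])C(F)(F)F`, is the partner ketone, and its two reacting atoms are C5 and O2, joined by a double bond.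

One molecule stands on the right, `C[C@]1(C(F)(F)F)OC(=O)C=C(c2cc(F)cc(F)c2)O1`, and it holds a new six-membered ring with two oxygen atoms in it.

Two bonds form. O1-C5 joins the ketone oxygen of the oxoketene to the carbonyl carbon of the partner ketone, and C10-O2 joins the ketene carbon to the partner's oxygen. Both new bonds are drawn single. No atom parts from a neighbour in the drawing; the double bonds are what change places. O1-C3 drops to a single bond, C5-O2 drops to a single bond, and C7-C10 drops to a single bond. C3-C7 rises to a double bond. C5, now a stereocentre, is drawn with one configuration.

A single level serves throughout, B3LYP-D3(BJ)/def2-SVP in the gas phase, for geometries and harmonic frequencies too; a reaction energy here is the product side's energy less the reactant side's, taken between the separate, relaxed molecules of the two sides; throughout this class two molecules become one. For this step the calculation gives a reaction energy of -33.0 kcal/mol in electronic energy and of -28.7 kcal/mol with zero-point energy: its correction is +4.3 kcal/mol. Zero-point energy is what vibrations hold even at absolute zero; one molecule made from two has more vibrations than the two had together. Taking every class together, over 22,029 computed steps in which two molecules become one, none larger than 28 non-hydrogen atoms, the correction has a median of +4.5 kcal/mol, and four in five lie between +3.4 kcal/mol and +5.6 kcal/mol; without a class to go by, the estimate is the electronic reaction energy plus 4.5 kcal/mol, give or take 1.1 kcal/mol. That count is mostly of cycloadditions, though, and a whole class of any kind can lie outside its margin. Set apart as this class, 473 counted steps show a median correction of +5.1 kcal/mol, with +4.4 kcal/mol to +6.4 kcal/mol for four in five; the step told here stands under that range. On a further step of the class the estimate of the reaction energy with zero-point energy is its electronic reaction energy plus 5.1 kcal/mol, give or take 1.3 kcal/mol, that range's farthest reach from its median; such a margin covers the correction alone and says nothing of how accurate either reaction energy is. Here the rule by the count of molecules yields -28.5 kcal/mol and the calculation -28.7 kcal/mol: a gap of 0.2 kcal/mol, inside that rule's margin of 1.1 kcal/mol. Worked with the class's median, -33.0 kcal/mol plus 5.1 kcal/mol comes to -27.9 kcal/mol, 0.8 kcal/mol from the computed -28.7 kcal/mol, inside the class's margin of 1.3 kcal/mol; of the two the rule by the count of molecules lands nearer; since the class's margin is the longer side of the class's range, a step beyond the end nearer the median can still lie inside that margin.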